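`Cc1cc(-c2ccccc2)c[n:1][c:4]1[N:7]=[N+:2]=[N-:5]`

The azide group sits on C4 of the six-membered ring, and C4 is bonded to the ring nitrogen N1. The azide chain runs from N7 through N2 to N5, its free end. The other ring neighbour of C4 carries a methyl group. The other ring neighbour of N1 is an unsubstituted carbon, and the next carbon along carries a phenyl group. The step as drawn is `Cc1cc(-c2ccccc2)c[n:1][c:4]1[N:7]=[N+:2]=[N-:5]>>Cc1cc(-c2ccccc2)c[n:1]2[c:4]1[n:7][n:2][n:5]2`. The step drawn here, read from left to right, is an azide-tetrazole ring closure. The one bond that forms is N1-N5, between the free end of the chain and the ring nitrogen. C4-N7 gains double-bond character in the product. The product carries a new five-membered ring fused to the six-membered one.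

The forecaster reasoned that the azide would have to lose its linearity and that the ring would have to reorganise. It expected both demands to be paid for in the barrier. The forecaster expected the closure to release energy, since a new tetrazole ring would be gained. It thought the loss of the stable azide unit would temper that gain.

How high the climb is needs a stated setting. The setting, unless another is named: electronic energy, ωB97M-V/def2-TZVP//B3LYP-D3(BJ)/def2-SVP, the gas phase, with a barrier measured from the reactant at its lowest located minimum. The closure has a 19.5 kcal/mol barrier in electronic energy above the reactant at its lowest located minimum at ωB97M-V/def2-TZVP//B3LYP-D3(BJ)/def2-SVP in the gas phase. As to the height of the saddle point, the blind forecast of 21.0 kcal/mol for the barrier in electronic energy above the reactant at its lowest located minimum at ωB97M-V/def2-TZVP//B3LYP-D3(BJ)/def2-SVP in the gas phase was 1.5 kcal/mol too high, which counts as a hit.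

Bare electronic energy is only the start. Zero-point energy is the vibrational energy that every molecule retains even at absolute zero. Including it leaves a 19.0 kcal/mol barrier in electronic energy with zero-point energy above the reactant at its lowest located minimum at ωB97M-V/def2-TZVP//B3LYP-D3(BJ)/def2-SVP in the gas phase. Enthalpy comes next, with an 18.4 kcal/mol barrier in enthalpy above the reactant at its lowest located minimum at ωB97M-V/def2-TZVP//B3LYP-D3(BJ)/def2-SVP in the gas phase. Free energy then shows a 19.8 kcal/mol barrier in free energy (harmonic, 1 atm) above the reactant at its lowest located minimum at ωB97M-V/def2-TZVP//B3LYP-D3(BJ)/def2-SVP in the gas phase. Treating the low modes apart gives a 19.6 kcal/mol barrier in free energy (low modes after Grimme, 1 atm) above the reactant at its lowest located minimum at ωB97M-V/def2-TZVP//B3LYP-D3(BJ)/def2-SVP in the gas phase. The standard state comes last: the harmonic route has a 19.8 kcal/mol barrier in free energy (harmonic, 1 M) above the reactant at its lowest located minimum at ωB97M-V/def2-TZVP//B3LYP-D3(BJ)/def2-SVP in the gas phase, and the low-mode route has a 19.6 kcal/mol barrier in free energy (low modes after Grimme, 1 M) above the reactant at its lowest located minimum at ωB97M-V/def2-TZVP//B3LYP-D3(BJ)/def2-SVP in the gas phase.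

Now the geometries stay fixed and the level of theory changes. On the geometries optimised at B3LYP-D3(BJ)/def2-SVP, the saddle point's and those of the minima on both sides, the barrier in electronic energy above the reactant at its lowest located minimum in the gas phase comes to 19.9 kcal/mol at B3LYP-D3(BJ)/def2-SVP, 20.7 kcal/mol at M06-2X/6-31G(d), 23.0 kcal/mol at M06-2X/def2-TZVP, 20.3 kcal/mol at ωB97X-D/6-311+G(d,p) and 19.5 kcal/mol at ωB97M-V/def2-TZVP. Taken one at a time, in electronic energy in the gas phase, the change from B3LYP-D3(BJ)/def2-SVP to M06-2X/6-31G(d)//B3LYP-D3(BJ)/def2-SVP moves the barrier, counted from the reactant at its lowest located minimum, by 0.8 kcal/mol: the two values count as about the same. Next, in electronic energy in the gas phase, the change from B3LYP-D3(BJ)/def2-SVP to M06-2X/def2-TZVP//B3LYP-D3(BJ)/def2-SVP raises the barrier, counted from the reactant at its lowest located minimum, by 3.1 kcal/mol. Last, in electronic energy in the gas phase, the change from B3LYP-D3(BJ)/def2-SVP to ωB97X-D/6-311+G(d,p)//B3LYP-D3(BJ)/def2-SVP moves the barrier, counted from the reactant at its lowest located minimum, by 0.4 kcal/mol: the two values count as about the same.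

The step leads to the fused product. The path ends with a reaction energy of -5.7 kcal/mol in electronic energy between the minima at the two ends of the path at ωB97M-V/def2-TZVP//B3LYP-D3(BJ)/def2-SVP in the gas phase. The calculation also records a reaction energy of -5.8 kcal/mol in electronic energy between the reactant and the product, each at its lowest located minimum at ωB97M-V/def2-TZVP//B3LYP-D3(BJ)/def2-SVP in the gas phase. A further value is a reaction energy of 0.4 kcal/mol in electronic energy between the minima at the two ends of the path at B3LYP-D3(BJ)/def2-SVP in the gas phase. For the energy of the whole step, the blind forecast of -4.0 kcal/mol for the reaction energy in electronic energy between the reactant and the product, each at its lowest located minimum at ωB97M-V/def2-TZVP//B3LYP-D3(BJ)/def2-SVP in the gas phase was 1.8 kcal/mol too high, which counts as a hit.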